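How do I read this step from its structures, and what margin do I keep on the barrier of a further reaction of the same kind?

Start with the groups at the reacting atoms. On the left stands `c1ccc([C:7]#[N+:4][N-:3][C:2](c2ccoc2)=[CH2:5])cc1`: a phenyl ring sits on C7, and a furan ring sits on C2, joined through a ring carbon that has no bond to the oxygen. C2 also carries C5, a methylene end with two hydrogens. On the right stands `c1ccc([C:7]2=[N:4][N:3]=[C:2](c3ccoc3)[CH2:5]2)cc1`.

The step drawn here, read from left to right, is a 1,5-electrocyclisation of an N-vinyl nitrile imine.

Now read the left-hand structure as an open chain of five atoms: C7, N4, N3, C2, C5. C7 is bonded to its phenyl ring and, by a triple bond, to N4. N4 bears a formal positive charge and N3 a formal negative charge. N3 is singly bonded to N4 on one side and to C2 on the other, and C2 is joined to C5 by a double bond. The phenyl and furan rings stay as drawn on both sides of the arrow.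

The two ends of the chain are C7 and C5, and they are the atoms that meet. C7-C5 forms, and it is the one new bond of the step. Three drawn bonds change their order. N3-C2 rises to a double bond. C2-C5 drops to a single bond. C7-N4, triple on the left, drops to a double bond.

What is new on the right is an uncharged five-membered ring of two nitrogens and three carbons: C7 keeps its phenyl ring, C2 keeps its furan ring, and C5 is now a ring methylene bonded to both of them.

Both barriers count from the reactant at its lowest located minimum, at B3LYP-D3(BJ)/def2-SVP in the gas phase, with geometries and harmonic frequencies of that level; in this class one molecule passes through the saddle point.

Zero-point energy is what a molecule's vibrations keep at absolute zero; a barrier takes in its change from starting point to saddle point.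

16.5 kcal/mol in electronic energy, 15.8 kcal/mol with zero-point energy: a correction of -0.7 kcal/mol.

99 reactions counted for the class: a median correction of -0.7 kcal/mol, four in five between -0.8 kcal/mol and -0.5 kcal/mol.

Taking 0.7 kcal/mol off the electronic barrier of each of these reactions gave the one with zero-point energy to within 0.2 kcal/mol in at least four cases in five: the margin to keep.

Here: 15.8 kcal/mol with the median correction, 15.8 kcal/mol by the calculation: 0.0 kcal/mol apart, inside the margin.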